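`C[Si](C)(C)[N:9]=[N+:6]=[N-:3].COC[CH:2]=[CH2:8]>>COC[C@H:2]1[N:3]=[N:6][N:9]([Si](C)(C)C)[CH2:8]1`

`C[Si](C)(C)[N:9]=[N+:6]=[N-:3].C[CH:2]=[CH2:8]>>C[Si](C)(C)[N:9]1[N:6]=[N:3][C@@H:2](C)[CH2:8]1`

Each of the two reactions drawn here, read from left to right, is a 1,3-dipolar cycloaddition of an azide to an alkene.

Same in both: the azide partner, trimethylsilyl azide, with silicon on N9 and the nitrogen chain running N9, N6, N3. Formal charges: plus on N6, minus on N3. Also the same: the alkene unit, a double bond between C2 and C8, where C8 is a terminal methylene and C2 carries one hydrogen and the varied group. Two bonds form, in both reactions: N9-C8 and N3-C2. N9-N6 drops to a single bond, and so does C8-C2. No bond breaks as drawn. Note for later: the one change is the group on C2, and C2 is itself an atom that gains a bond. The methoxymethyl member has a methylene on C2 carrying a methoxy oxygen, which makes its alkene allyl methyl ether. The methyl member has a plain methyl group there, which makes its alkene propene. Each product is a triazoline: a five-membered ring of N9, N6, N3, C2 and C8, with a double bond joining N3 and N6. Trimethylsilyl stays on N9, the varied group stays on C2, and C2 is a stereocentre in both products.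

The numbers compared are electronic energies in the gas phase; one set of geometries, from B3LYP-D3(BJ)/def2-SVP, serves both levels; a barrier means, for both members, the height above the separated molecules; two barriers that lie 1.0 kcal/mol or less apart count as too close to call.

The barriers at M06-2X/def2-TZVP are 24.6 kcal/mol for the methoxymethyl member and 25.7 kcal/mol for the methyl member; the gap is 1.1 kcal/mol, and the lower barrier is the methoxymethyl member's.

At ωB97M-V/def2-TZVP one finds a barrier of 22.3 kcal/mol for the methoxymethyl member and of 23.5 kcal/mol for the methyl member; the methoxymethyl member's is the lower by 1.2 kcal/mol.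

The change from M06-2X/def2-TZVP to ωB97M-V/def2-TZVP moves the methoxymethyl member's barrier by -2.3 kcal/mol and the methyl member's by -2.2 kcal/mol; the gap, the methyl member's barrier less the methoxymethyl member's, goes from +1.1 kcal/mol to +1.2 kcal/mol: a move of 0.1 kcal/mol.

For the 490 pairs counted in this class, which 505 reactions make up, barriers move by 2.3 kcal/mol in the median, gaps by 0.2 kcal/mol, each taken without its sign; in eight of ten pairs the gap moves by 0.4 kcal/mol at most; 271 of the pairs have a gap that is called at M06-2X/def2-TZVP: at ωB97M-V/def2-TZVP the order is kept in 256 of these, turned round in none and too close to call in 15; this pair is among those counted.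

When a further pair of the class is taken up, carry the gap over from M06-2X/def2-TZVP to ωB97M-V/def2-TZVP unchanged and allow 0.4 kcal/mol, which covers eight cases of ten; a barrier by itself moves by 2.3 kcal/mol in the median, at least twice as far as a gap (0.2 kcal/mol); these numbers leave aside how near either level comes to the truth.

The gap of this pair moves by 0.1 kcal/mol, which lies within the 0.4 kcal/mol that covers eight cases of ten; and the order stands: the lower barrier is the methoxymethyl member's at M06-2X/def2-TZVP and at ωB97M-V/def2-TZVP.

How often such an estimate holds was counted on some computed cases of the class; for further cases it may hold less often.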